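`N#Cc1cccc(/[CH:9]=[CH:6]/[CH2:5][SiH3:1])c1`

I start with the drawing. Si1 sits on C5, a methylene carbon, as a silyl group with three hydrogens. C5 is joined to C6, and C6 is double-bonded to C9. C9 carries one hydrogen and a benzene ring. That ring bears a cyano group meta to C9.

Here is the step: `N#Cc1cccc(/[CH:9]=[CH:6]/[CH2:5][SiH3:1])c1>>N#Cc1cccc([C@@H:9]([CH:6]=[CH2:5])[SiH3:1])c1`. The step drawn here, read from left to right, is a 1,3-silyl shift of an allylsilane.

I compare the two sides. On the right, Si1 sits on C9, so Si1-C9 forms and Si1-C5 breaks. C5-C6 rises to a double bond. C6-C9 drops to a single bond. C5 ends as the terminal methylene, and C9 ends with four different groups on it.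

That settles the bonds, and I move on to the open questions. How high is the saddle point between these two ends? From where do I count it? What do other levels give on the same geometries? Where does the step end in energy?

I fix my convention now. Barriers are counted from the reactant at its lowest located minimum; unless something else is named they are given in electronic energy, in the gas phase, at ωB97M-V/def2-TZVP//B3LYP-D3(BJ)/def2-SVP. The calculation finds a barrier of 46.9 kcal/mol in electronic energy above the reactant at its lowest located minimum at ωB97M-V/def2-TZVP//B3LYP-D3(BJ)/def2-SVP in the gas phase.

Next comes the starting point. I have one molecule here, with no partner to separate from. The path does have a minimum at its reactant end, and that is a start of its own. For that start I note a barrier of 46.9 kcal/mol in electronic energy above the minimum at the reactant end of the path at ωB97M-V/def2-TZVP//B3LYP-D3(BJ)/def2-SVP in the gas phase.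

Now I hold the geometries still and change the level. With the saddle point and the minima on both sides kept as optimised at B3LYP-D3(BJ)/def2-SVP, the barrier in electronic energy above the reactant at its lowest located minimum in the gas phase comes to 47.6 kcal/mol at B3LYP-D3(BJ)/def2-SVP, 50.0 kcal/mol at B3LYP/6-31G(d), 47.7 kcal/mol at ωB97X-D/def2-TZVP and 46.9 kcal/mol at ωB97M-V/def2-TZVP.

I take the shifts one at a time. Set against B3LYP-D3(BJ)/def2-SVP, B3LYP/6-31G(d)//B3LYP-D3(BJ)/def2-SVP raises the barrier, counted from the reactant at its lowest located minimum, by 2.4 kcal/mol, both in electronic energy in the gas phase. I turn to the second comparison. Set against B3LYP-D3(BJ)/def2-SVP, ωB97X-D/def2-TZVP//B3LYP-D3(BJ)/def2-SVP moves the barrier, counted from the reactant at its lowest located minimum, by 0.1 kcal/mol, which counts as about the same, both in electronic energy in the gas phase.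

One question remains, the far end of the path. The path shows a 6.4 kcal/mol reaction energy in electronic energy between the minima at the two ends of the path at B3LYP-D3(BJ)/def2-SVP in the gas phase. The step has a 4.6 kcal/mol reaction energy in electronic energy between the minima at the two ends of the path at ωB97M-V/def2-TZVP//B3LYP-D3(BJ)/def2-SVP in the gas phase.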